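Question: how high is the barrier of the ring-forming addition of `C=C/C=C/Br` to `O=C/C=C/Cl`, and under which conventions can it be quoted?

The diene `Br/[CH:2]=[CH:5]/[CH:7]=[CH2:8]` carries bromine on its terminal carbon C2, and its other terminus, C8, is an unsubstituted methylene end. In `O=C/[CH:6]=[CH:3]/Cl` the aldehyde group sits on C6 and chlorine on C3. The bonds C2-C6 and C8-C3 form. C7-C5 rises to a double bond, while C8-C7, C5-C2 and C3-C6 each drop to a single bond. The product `O=C[C@H]1[C@H](Br)C=CC[C@@H]1Cl` is a six-membered carbocycle with bromine, the aldehyde group and chlorine on three neighbouring carbons. At the transition state the reacting atoms form a ring of six atoms, in the exo shape, with the aldehyde group s-cis to the reacting C3-C6 double bond.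

The forecaster reasoned that the aldehyde group on C6 should help the addition. It thought the chlorine on C3 would undo part of that help. The forecaster expected the exo shape to cost something against the alternative, and it expected a further repulsion between the carbonyl oxygen and bromine in the s-cis arrangement. For the reaction energy the forecaster reasoned that turning two pi bonds into two sigma bonds should release much energy. It thought that the three neighbouring substituents and the halogens' lost conjugation would trim that release.

First the convention: barriers are counted from the separated molecules; unless something else is named they are given in electronic energy, in the gas phase, at ωB97M-V/def2-TZVP//B3LYP-D3(BJ)/def2-SVP. For this saddle point the calculation finds a barrier of 18.4 kcal/mol in electronic energy above the separated molecules at ωB97M-V/def2-TZVP//B3LYP-D3(BJ)/def2-SVP in the gas phase. The blind forecast of 22.0 kcal/mol for the barrier in electronic energy above the separated molecules at ωB97M-V/def2-TZVP//B3LYP-D3(BJ)/def2-SVP in the gas phase lies 3.6 kcal/mol over the calculated value. On the product side, the blind forecast of -35.0 kcal/mol for the reaction energy in electronic energy between the separate, relaxed molecules of the two sides at ωB97M-V/def2-TZVP//B3LYP-D3(BJ)/def2-SVP in the gas phase lies 12.0 kcal/mol over the calculated value.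

Now the kind of energy. With zero-point energy the same saddle point has a barrier of 20.2 kcal/mol in electronic energy with zero-point energy above the separated molecules at ωB97M-V/def2-TZVP//B3LYP-D3(BJ)/def2-SVP in the gas phase, and the next kind is a barrier of 19.3 kcal/mol in enthalpy above the separated molecules at ωB97M-V/def2-TZVP//B3LYP-D3(BJ)/def2-SVP in the gas phase. The free energy of activation is the difference in free energy between the saddle point and the starting molecules, with thermal and entropic terms included for a stated standard state. The harmonic treatment yields a barrier of 33.5 kcal/mol in free energy (harmonic, 1 atm) above the separated molecules at ωB97M-V/def2-TZVP//B3LYP-D3(BJ)/def2-SVP in the gas phase. Handling the low modes after Grimme leads to a barrier of 34.1 kcal/mol in free energy (low modes after Grimme, 1 atm) above the separated molecules at ωB97M-V/def2-TZVP//B3LYP-D3(BJ)/def2-SVP in the gas phase. The other standard state brings a barrier of 31.7 kcal/mol in free energy (harmonic, 1 M) above the separated molecules at ωB97M-V/def2-TZVP//B3LYP-D3(BJ)/def2-SVP in the gas phase.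

Next the level of theory, on unchanged geometries: the barrier in electronic energy above the separated molecules in the gas phase, always with the saddle point and the minima on both sides as optimised at B3LYP-D3(BJ)/def2-SVP, comes to 11.0 kcal/mol at B3LYP-D3(BJ)/def2-SVP, 21.7 kcal/mol at B3LYP/6-31G(d), 13.6 kcal/mol at M06-2X/6-31G(d), 15.6 kcal/mol at ωB97X-D/def2-SVP and 18.4 kcal/mol at ωB97M-V/def2-TZVP. Against the geometry's own level, in electronic energy in the gas phase, the change from B3LYP-D3(BJ)/def2-SVP to B3LYP/6-31G(d)//B3LYP-D3(BJ)/def2-SVP raises the barrier, counted from the separated molecules, by 10.7 kcal/mol. Likewise, in electronic energy in the gas phase, the change from B3LYP-D3(BJ)/def2-SVP to ωB97X-D/def2-SVP//B3LYP-D3(BJ)/def2-SVP raises the barrier, counted from the separated molecules, by 4.6 kcal/mol.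

The medium comes at the end. Going from the gas phase to the SMD (solvation model based on density) continuum model of toluene at B3LYP-D3(BJ)/def2-SVP, in electronic energy, moves the barrier, counted from the separated molecules, by 0.7 kcal/mol, which counts as about the same. For the other solvent, going from the gas phase to the SMD (solvation model based on density) continuum model of acetonitrile at B3LYP-D3(BJ)/def2-SVP, in electronic energy, raises the barrier, counted from the separated molecules, by 1.2 kcal/mol.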